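What the forecaster could see was the pair of drawn structures, the list of bonds that change, and the name of the method; what it could not see was any energy, distance or bond order from the calculation. The starting material is the open chain `N#C/[CH:4]=[CH:9]/[CH:7]=[CH:3]\[CH:6]=[CH2:8]`, a run of six carbon atoms from C4 to C8 with a cyano group on C4 and a methylene end at C8. The product `N#C[C@H:4]1[CH2:8][CH:6]=[CH:3][CH:7]=[CH:9]1` is a six-membered ring. Between the two drawings, C8-C4 forms. C8-C6, C3-C7 and C9-C4 each drop to a single bond, while C6-C3 and C7-C9 each rise to a double bond. The double bond in the middle of the chain is drawn with its two chain ends on the same side.

From these drawings the forecaster reasoned that the chain ends could approach each other without any prior isomerisation. It reasoned that the cyano group would change the barrier only slightly and might take it somewhat below that of the unsubstituted chain. The forecaster thought that nothing on the methylene end would stand in the way of closure. The costs, in the forecaster's view, were the loss of delocalisation along the chain and the effort of folding it into a ring. The gain it expected was one new single bond, with conjugation expected to persist in the remaining diene. On the geometry, the forecaster argued that the forming bond should still be long at the saddle point, with the two end carbons expected to be largely planar. The forecaster assumed a strongly exothermic reaction with the new bond only partly made, and it concluded that the transition state would be early.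

The geometry comes first. The optimised saddle point has a C8-C4 distance of 2.27 Å at the transition state, to be set beside a C8-C4 distance of 1.54 Å at the product end of the path. The blind forecast of 2.15 Å for C8-C4 at the transition state is 0.12 Å shorter than the calculated value and counts as a hit.

An energy needs a convention before it can be read: barriers are counted from the minimum at the reactant end of the path; unless something else is named they are given in electronic energy, in the gas phase, at B3LYP-D3(BJ)/def2-SVP. On the way from the open chain to the ring, the path runs in one stage. The climb to the single saddle point comes out as a 19.5 kcal/mol barrier in electronic energy above the minimum at the reactant end of the path at B3LYP-D3(BJ)/def2-SVP in the gas phase. As to its height, the blind forecast of 27.0 kcal/mol for the barrier in electronic energy above the minimum at the reactant end of the path at B3LYP-D3(BJ)/def2-SVP in the gas phase lies 7.5 kcal/mol over the calculated value. For the whole step the calculation gives a reaction energy of -20.2 kcal/mol in electronic energy between the minima at the two ends of the path at B3LYP-D3(BJ)/def2-SVP in the gas phase.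

The remaining question is where on the path the saddle point lies, and this is a matter of bond orders; the charges are IAO charges and the bond orders are of Wiberg's kind, in the IAO basis. The new bond appears as C8-C4 with a bond order of 0.40 at the transition state, and C8-C4 stands at 40% of its change in bond order. Of the three bonds drawn double in the open chain, the calculation finds C8-C6 with a bond order of 1.46, C3-C7 with a bond order of 1.39 and C9-C4 with a bond order of 1.37. The two bonds drawn single in the open chain stand as C6-C3 with a bond order of 1.45 and C7-C9 with a bond order of 1.48. On the position of the saddle point along the path, the blind forecast that the transition state would be early does not hold: the transition state is central.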